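`CCC(=O)[C:7]1=[C:9](C(=O)OC)[C@@H:1]2O[C@H:3]1[CH:2]=[CH:4]2`

Which bonds have to be made and which broken, among C1-C4, C3-C2, C1-C9, C7-C3, C2-C4 and C9-C7, when you read this reaction from left to right? Here is the reaction: `CCC(=O)[C:7]1=[C:9](C(=O)OC)[C@@H:1]2O[C@H:3]1[CH:2]=[CH:4]2>>CCC(=O)[c:7]1[c:9](C(=O)OC)[cH:1]o[cH:3]1.[CH:4]#[CH:2]`. The step drawn here, read from left to right, is a retro-Diels-Alder loss of an alkyne from a 7-oxanorbornadiene to a furan.

Start with the reactant, `CCC(=O)[C:7]1=[C:9](C(=O)OC)[C@H:1]2[CH:4]=[CH:2][C@@H:3]1O2`. Its six carbons C1, C9, C7, C3, C2 and C4 form a six-membered ring, and one oxygen spans that ring from C1 to C3. These two bridgehead carbons each bear one hydrogen. What links them? You can count three bridges: the oxygen, the two carbons C2 and C4, and the two carbons C7 and C9. C2 and C4 are joined by a double bond, and each bears one hydrogen and nothing else. C7 and C9 are also joined by a double bond, and both are substituted. C7, bonded to C3, carries the propanoyl group, a ketone. C9, bonded to C1, carries the methyl ester group. Do those two groups change? None of their own bonds does, and each stays on its carbon. Is anything charged? All three molecules are neutral as drawn.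

Now the changes. C1-C4 breaks and C3-C2 breaks, so two bonds are lost, and the two-carbon bridge leaves as one unit. No bond forms between atoms that start apart. C2-C4 becomes the triple bond of the alkyne, `C#C`. What is new in the other product, `CCC(=O)[c:7]1[cH:3]o[cH:1][c:9]1C(=O)OC`? It is a free five-membered ring of the oxygen, C1, C9, C7 and C3, in which C1-C9 and C7-C3 rise to double bonds and C9-C7 drops to a single bond.

Barriers from the reactant at its lowest located minimum, in electronic energy, in the gas phase, on geometries optimised at B3LYP-D3(BJ)/def2-SVP. At B3LYP-D3(BJ)/def2-SVP this step's barrier is 37.5 kcal/mol, at B3LYP-D3(BJ)/def2-TZVP 35.9 kcal/mol: a move by -1.6 kcal/mol. Over 193 steps of the class, computed alike, that change has a median of -1.6 kcal/mol; its middle eight tenths run from -2.4 kcal/mol to -1.2 kcal/mol: this step lies inside that span. A next step of this class computed alike: its barrier at B3LYP-D3(BJ)/def2-SVP plus the class's median, give or take 0.8 kcal/mol, is what to expect at B3LYP-D3(BJ)/def2-TZVP: it held in eight of ten or more of these steps. For this step too the sum came within the allowance: 35.9 kcal/mol, 0.0 kcal/mol from its barrier at B3LYP-D3(BJ)/def2-TZVP; taken as it is, the barrier at B3LYP-D3(BJ)/def2-SVP misses that at B3LYP-D3(BJ)/def2-TZVP by 1.6 kcal/mol; this step is one of the 193 steps counted.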